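By how much does the barrier of this step differ between two kinds of calculation, and what allowance does its class give for a next step? In `C#C[C@H:2](CO)[C:5]#[N:4]>>C#C[C@H:2](CO)[N+:4]#[C-:5]`, the reacting carbon C2 carries one hydrogen, an ethynyl group and a hydroxymethyl group, and its fourth bond goes to C5, the carbon of a cyano group whose other atom is N4. Sorted by what happens to the bonds, this step stands with steps that start from one molecule, from two public data sets, recomputed alike, in which likewise a carbon-nitrogen bond forms and a carbon-carbon bond breaks. Membership goes by the changing bonds and by which of them share an atom, not by what else the molecule bears; the largest member has 10 non-hydrogen atoms.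

The reactant is an open-chain nitrile, neutral, with no formal charge on any atom. C2 is its one stereocentre, and it stands next to two triple bonds: the one between C5 and N4 and the one of the ethynyl group. C5 has two neighbours, C2 and N4, and N4 has C5 alone. The hydroxyl oxygen lies one carbon away from C2, on the methylene of the hydroxymethyl group. In the step, C2-C5 breaks and C2-N4 forms, with one molecule on each side of the arrow, and the two molecules are isomers. The product is an isocyanide: the new C2-N4 bond gives N4 two neighbours, C2 and C5, and a formal positive charge, while C5 is bonded to N4 alone and bears a formal negative charge.

On geometries from B3LYP-D3(BJ)/def2-SVP throughout: electronic energies in the gas phase, with barriers from the minimum at the reactant end of the path. From M06-2X/def2-TZVP to ωB97M-V/def2-TZVP this step's barrier goes from 58.1 kcal/mol to 57.1 kcal/mol: by -1.0 kcal/mol. That move has a median of -0.6 kcal/mol in its class (297 steps computed alike) and runs from -1.4 kcal/mol to +2.3 kcal/mol in eight of ten: this step lies inside that span. A median move of -0.6 kcal/mol is less than the scatter around it: the allowance counts for more than the median; for a next step computed alike expect the barrier at ωB97M-V/def2-TZVP within 2.9 kcal/mol of its barrier at M06-2X/def2-TZVP plus the class's median: the sum lay that near in eight of ten or more of the steps counted. With nothing added this step's barriers at M06-2X/def2-TZVP and at ωB97M-V/def2-TZVP lie 1.0 kcal/mol apart; once the median is added the distance is 0.4 kcal/mol (the sum: 57.5 kcal/mol): within the allowance. The 297 steps counted include this step.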